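`C[C:5]#[N+:2][O-:8].C[C:1](C)=[CH:3]C=O`

Two bonds have to be made, C5-C1 and O8-C3, and none has to be broken outright. The partners are `C[C:5]#[N+:2][O-:8]` and `C[C:1](C)=[CH:3]C=O`, and the product is `C[C:5]1=[N:2][O:8][C@@H:3](C=O)[C:1]1(C)C`.

What do the drawn structures say about the rest? In the first partner C5 is tied to N2 by a triple bond, N2 carries a formal positive charge, and O8 carries the negative one. In the second partner C1 bears two methyl groups and is doubly bonded to C3, which bears the aldehyde group. In the product C5-N2 drops to a double bond and C1-C3 drops to a single bond, and both formal charges are gone. The product holds a ring of five atoms: C5, N2, O8, C3 and C1.

What remains open? Where do the atoms stand at the reactant end of the path, and what is the energy there? Where on the path does the transition state lie, and how high is it? Do the two new bonds change together or one after the other? And where do both stand near the product end?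

Some conventions come ahead of any number. On energies, unless something else is named, an energy here is an electronic energy at B3LYP-D3(BJ)/def2-SVP in the gas phase, and a barrier is counted from the complex of the two partners. On the bonds, the bond orders are of Wiberg's kind, in the IAO basis and the charges are IAO charges.

The reactant end comes up now, and the thing to look at is the pair of gaps across which the ring has to close, carbon to carbon on one side and oxygen to carbon on the other. In the calculation, 2% into the stretch of the path in which the bonds change, the electronic energy at B3LYP-D3(BJ)/def2-SVP in the gas phase stands at 12.9 kcal/mol above the complex of the two partners; C5-C1 is 2.55 Å long (bond order 0.06), O8-C3 is 2.58 Å long (0.04).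

Where is the top of the path? The five reacting atoms form a ring there, with the aldehyde carbonyl group s-cis to the reacting C1-C3 double bond, and the transition state lies at 33% of the stretch of the path in which the bonds change. By the measure of the bonds themselves, judged by how far the bond changes have come, the transition state is early.

How high is that top? The optimised saddle point stands for a 20.6 kcal/mol barrier in electronic energy above the complex of the two partners at B3LYP-D3(BJ)/def2-SVP in the gas phase. A second energy on the same geometry yields a 23.4 kcal/mol barrier in electronic energy above the complex of the two partners at ωB97M-V/def2-TZVP//B3LYP-D3(BJ)/def2-SVP in the gas phase.

Which of the two new bonds is further at that top? According to the computed bond orders, C5-C1 is further along than O8-C3 at the transition state.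

Is there a stop between the closing of one side and the closing of the other? The computed profile says that the path runs in one stage.

What is left to look at near the product end? The same two contacts again, each to be held by the reader against its earlier length and bond order, along with the energy. There, 96% into the stretch of the path in which the bonds change, the electronic energy at B3LYP-D3(BJ)/def2-SVP in the gas phase stands at 14.3 kcal/mol below the complex of the two partners; C5-C1 is 1.55 Å long (bond order 0.94), O8-C3 is 1.63 Å long (0.82).

One question is still unsettled, the sequence of the two ring-closing bonds over the whole path, and the calculation finds that along the path C5-C1 changes before O8-C3.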